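Start with what is drawn. The reactant `C/[N:2]=[N:6]/[C:9](N)=[CH:1]\O` is an open chain of four reacting atoms, N2, N6, C9 and C1. N2 carries a methyl group and is drawn with a double bond to N6. C9 carries an amino group and is drawn with a double bond to C1. C1 carries a hydroxyl group and one hydrogen. The product `C[N:2]1[N:6]=[C:9](N)[CH:1]1O` is a four-membered ring that keeps all three groups where they were.

The bookkeeping is short. The two ends of the chain join, so C1-N2 forms. Inside the chain, N6-N2 drops to a single bond, C9-C1 drops to a single bond, and C9-N6 rises to a double bond. Nothing breaks.

What would one make of this with the drawings alone? The forecaster reasoned that the open chain should be the more stable partner of the two. It reasoned that the ring product would lie above the reactant, and that the saddle point should therefore sit toward the product side. The forecaster thought the two donor groups might give the closure some nucleophilic character, with C1 attacking N2, and that this could take something off the cost. It argued that this help would be outweighed by the loss of conjugation on ring closure, and that the barrier should therefore be a demanding one. With only one new bond to make, the forecaster pictured a single event through one saddle point, and it expected no intermediate.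

Now to the computed path, followed by watching the distance between the chain ends. Two conventions come in here. On the energies, what follows is electronic energy at B3LYP-D3(BJ)/def2-SVP in the gas phase wherever nothing else is named, with each barrier counted from the minimum at the reactant end of the path. On the electronic bookkeeping, the charges are IAO charges and the bond orders are of Wiberg's kind, in the IAO basis.

Where do C1 and N2 stand at the reactant end of the stretch? In the calculation, at 1% of the stretch of the path in which the bonds change the electronic energy at B3LYP-D3(BJ)/def2-SVP in the gas phase is 31.4 kcal/mol above the minimum at the reactant end of the path, with C1-N2 at 2.54 Å (bond order 0.14).

The next thing to look for is the top of the path. For the shape of the profile, the blind forecast that the path would run in one stage holds: the path has a single stage. The calculation locates the top precisely: the transition state comes at 50% of the stretch of the path in which the bonds change. The reacting atoms form a ring of four atoms there. As to its position, the blind forecast that the transition state would be late does not hold: judged by how far the bond changes have come, the transition state is central.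

How high is that top? The path itself has a barrier in electronic energy above the minimum at the reactant end of the path at B3LYP-D3(BJ)/def2-SVP in the gas phase that comes to 47.2 kcal/mol. A single-point energy on the same geometries yields a barrier in electronic energy above the minimum at the reactant end of the path at ωB97M-V/def2-TZVP//B3LYP-D3(BJ)/def2-SVP in the gas phase that comes to 45.7 kcal/mol. The blind forecast of 42.0 kcal/mol for the barrier in electronic energy above the minimum at the reactant end of the path at B3LYP-D3(BJ)/def2-SVP in the gas phase came out 5.2 kcal/mol too low.

What remains is the product end of the stretch, where the question is again the contact between C1 and N2. Here at 99% of the stretch of the path in which the bonds change the electronic energy at B3LYP-D3(BJ)/def2-SVP in the gas phase is 23.4 kcal/mol above the minimum at the reactant end of the path, with C1-N2 at 1.60 Å (bond order 0.88).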